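Notes to self on this one. First look at `c1(Cl)c(C(=O)N2CC(=O)N(CC2)C2CCCC2)nc2n1c([c:4]([Cl:6])s2)CC(C)C.c1c[c:7]([O-:5])ccc1>>s1c2n(c(c(C(=O)N3CC(=O)N(CC3)C3CCCC3)n2)Cl)c(CC(C)C)[c:4]1[O:5][c:7]1ccccc1.[Cl-:6]`: the forecaster thought C4 was a poorly activated site. What happens here is an attack of an anion at a halogen-bearing aromatic carbon. In the substrate C4 carries a chlorine and is bonded to the ring sulfur and to the carbon bearing the isobutyl group. A second chlorine sits on the other five-membered ring and is present in the product as well. In the phenoxide the negative charge is drawn on O5, which is bonded to the ring carbon C7. As drawn, C4-O5 forms and C4-Cl6 breaks, and chloride stands on the product side.

The forecaster reasoned that addition at C4 would push negative charge onto the neighbouring isobutyl-bearing carbon. It argued that the bridgehead nitrogen would block that charge from the amide carbonyl and the ring imine nitrogen. The forecaster thought the isobutyl group a mild donor. Sulfur should help somewhat through polarisability, and the chlorine and amide groups should withdraw inductively. The forecaster concluded that none of this would give the ring a real sink for the charge. It judged the phenoxide a delocalised and rather weak nucleophile. It reasoned that ion-dipole contacts in the gas phase would stabilise the partners before the climb. Both points should add to the barrier. For the transition state, the forecaster expected a stretched but unbroken carbon-chlorine bond, since the ring could not hold the charge. It expected the carbon-oxygen bond to be fairly well formed there and clearly longer than in the product.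

Now the calculation. The coordinates and energies were produced by a neural network potential, OrbMol v2. Counting starts at the partners' complex, with gas-phase free energy (low modes treated after Grimme, 1 atm and 298 K). For this step the climb comes out as a barrier of 25.3 kcal/mol. The blind forecast of 27.0 kcal/mol for the barrier lay 1.7 kcal/mol too high. Next comes a -11.1 kcal/mol reaction energy, between the path's two minima, with the products still together as one complex. A single arrangement and conformer of the partners was followed, and a lower one may exist.

On to the bonds and the partners. GFN2-xTB provided charges and Wiberg bond orders. On charge, the phenoxide has given up electron density at the saddle point, and the substrate has taken up electron density at the transition state. Bond orders next: the saddle point has C4-O5 with a bond order of 0.74 in the transition state, beside C4-Cl6 with a bond order of 0.83. Inside the phenoxide there is C7-O5 with a bond order of 1.07.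

Lengths now, with the bond to chlorine up front: the calculation gives C4-Cl6 measuring 1.71 Å at the path's reactant end. Next to that stands C4-Cl6 at 1.85 Å in the transition state. The guess of 2.15 Å for C4-Cl6 came out 0.30 Å too long. Over to the bond to oxygen: the optimised structures place C4-O5 at 1.35 Å at the end of the path. The saddle point shows C4-O5 measuring 1.59 Å in the transition structure. The guess of 1.83 Å for C4-O5 came out 0.24 Å too long. The potential imitates ωB97M-V with def2-TZVPD. To agree with DFT on steps of this kind, the energy of the saddle point was lowered by three tenths of a kcal/mol.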